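On seeing the two reactants, `[CH2:9]=[O:6]` and `[CH2:3]=[C:2](CC)[O:7]C`, the forecaster thought of the small aldehyde as a bridge laid over one edge of the enol ether. The drawn structures fix what has to change. C9-O7 forms and O6-H3 forms, while H3-C3 breaks and O7-C2 breaks. The products are `[CH:3]#[C:2]CC` and `C[O:7][CH2:9][OH:6]`. The reacting atoms C9, O7, C2, C3, H3 and O6 make up a ring of six atoms at the transition state.

The forecaster reasoned that the barrier should be high. It argued that H3 is not an acidic hydrogen. It thought that O7 would be a poor nucleophile, since its lone pair was assumed to be shared with the neighbouring double bond. The forecaster judged that C2 and C3 would have to bend toward a linear arrangement inside the ring. It also assumed that nothing in either molecule could stabilise the charge expected to build up.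

As to geometry, the forecaster pictured the attack of O7 on C9 as having gone a long distance toward completion. It reasoned that this attack should be what makes O6 basic enough to take H3. The hydrogen was expected to sit somewhat closer to O6 than an even division would place it. The forecaster concluded that the transition state would be late, because it judged the products to lie above the reactants in energy.

The saddle point and the energies are the RGD1 data set's: electronic energies at B3LYP-D3/TZVP in the gas phase, each side as the set optimised it, each molecule on its own. The set assigned the saddle point to this reaction with a trained classifier and reports no path followed from it at a DFT level. Bond orders (Wiberg, IAO basis) and IAO charges are ours, at B3LYP-D3(BJ)/def2-SVP on the set's geometries.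

The geometry of the ring comes before the energies. For the new carbon-oxygen contact, the optimised saddle point has C9-O7 at 1.57 Å at the transition state. On this distance, the forecast of 1.55 Å for C9-O7 was 0.02 Å too short, which counts as a hit. The hydrogen in transfer is described by two lengths, O6-H3 at 1.13 Å and H3-C3 at 1.53 Å. For the oxygen side of that pair, the forecast of 1.20 Å for O6-H3 was 0.07 Å too long, which counts as a hit. The fourth changing bond appears with O7-C2 at 1.71 Å.

The bond orders describe the same ring in another measure. Among the forming bonds, the bond order of O6-H3 at the transition state, 0.51, is smaller than that of C9-O7, 0.71. Among the breaking bonds, the bond order of O7-C2 at the transition state, 0.56, is larger than that of H3-C3, 0.36. The two bonds that only change their order show a C9-O6 bond order of 1.22 at the transition state and a C2-C3 bond order of 2.13.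

Each bond order can be set against its values on the two sides. For the forming bonds, C9-O7 has made 73% of its change in bond order, and O6-H3 has made 59% of its change in bond order. For the breaking bonds, H3-C3 has made 62% of its change in bond order, and O7-C2 has made 45% of its change in bond order. About the hydrogen itself, at the transition state, H3-C3 and O6-H3 are about equally far along. On average the four forming and breaking bonds stand at 60% of their change in bond order at the transition state. How evenly the changes are spread is expressed by a synchronicity of 0.92 at the transition state. Regarding the position of the saddle point between the two sides, the blind forecast that the transition state would be late does not hold: the transition state is central.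

The energies remain. Between the two sides the calculation finds a reaction energy that comes to 21.7 kcal/mol. The way back has a reverse barrier above the separate products that comes to 36.4 kcal/mol. In the forward direction the saddle point stands at a barrier above the separate reactants that comes to 58.1 kcal/mol. The blind forecast of 65.0 kcal/mol for the barrier was 6.9 kcal/mol too high.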